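`CCC[C:4]#[N+:7][S-:6].C[C:9](CC(F)(F)F)=[O:8]`

We start with what stays the same in both reactions. The ketone is `CC(=O)CC(F)(F)F` each time, and its partner always carries the chain C4, N7, S6. Let us draw the propyl reaction: `CCC[C:4]#[N+:7][S-:6].C[C:9](CC(F)(F)F)=[O:8]>>CCC[C:4]1=[N:7][S:6][C@@:9](C)(CC(F)(F)F)[O:8]1`. As drawn, C4 is triple-bonded to N7, with a formal positive charge on N7 and a formal negative charge on S6, and the ketone carbon C9 is double-bonded to O8. C4-O8 forms and S6-C9 forms in the same step, and O8-C9 drops to a single bond. In the product, C4 and N7 are joined by a double bond. The ring in that product has five members.

Now the one change. The propyl group of `CCC[C:4]#[N+:7][S-:6]` is replaced by the (methoxycarbonyl)methyl group of `COC(=O)C[C:4]#[N+:7][S-:6]`. The group sits directly on C4, an atom that gains a bond, and S6 stands at the other end of the chain. What does this do to the barrier? What happens at the new bond on C4, and what happens at the other end?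

We need our convention for energies here: unless something else is named, an energy here is an electronic energy at ωB97M-V/def2-TZVP on geometries from B3LYP-D3(BJ)/def2-SVP in the gas phase and a barrier is counted from the separated molecules. With that settled, going from the propyl member to the (methoxycarbonyl)methyl member lowers the barrier in electronic energy above the separated molecules at ωB97M-V/def2-TZVP//B3LYP-D3(BJ)/def2-SVP in the gas phase by 1.6 kcal/mol, from 3.4 kcal/mol to 1.8 kcal/mol.

Let us look at the two transition states, with a second convention in hand: bond orders are Wiberg bond orders in the IAO basis and charges are IAO charges, at B3LYP-D3(BJ)/def2-SVP. How do they stand on the path? The transition state is early in both members. We go to C4, where the group sits, and to the bond that forms there. The two members are about the same in the share of its change in bond order that C4-O8 has made, the charge on C4 and the charge on C9, all at the transition state. O8 is the other atom of that new bond, and the calculation has O8 with a charge of -0.46 e at the transition state of the propyl member, beside O8 with a charge of -0.44 e at the transition state of the (methoxycarbonyl)methyl member.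

Then we turn to S6-C9, the new bond at the other end. How far has it come in each member? The share of its change in bond order that S6-C9 has made at the transition state of the propyl member, 44%, is larger than that at the transition state of the (methoxycarbonyl)methyl member, 38%. And what charge sits on S6? The charge on S6 at the transition state of the (methoxycarbonyl)methyl member, -0.04 e, is more negative than that at the transition state of the propyl member, -0.01 e.

Where does each reaction end? The reaction energy in electronic energy between the separate, relaxed molecules of the two sides at ωB97M-V/def2-TZVP//B3LYP-D3(BJ)/def2-SVP in the gas phase for the propyl member, -37.3 kcal/mol, is higher than that for the (methoxycarbonyl)methyl member, -42.6 kcal/mol.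

We close with the pair of barriers from the method that supplied the geometries: the barrier in electronic energy above the separated molecules at B3LYP-D3(BJ)/def2-SVP in the gas phase for the (methoxycarbonyl)methyl member, -2.2 kcal/mol, is lower than that for the propyl member, -0.6 kcal/mol.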